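Start with `C=[C:2]1/[C:4](=[C:8](\N)O)C[CH2:5]1`, taken as drawn. It is a four-membered carbon ring. C2 is a ring carbon that carries an exocyclic methylene group. Its ring neighbour C4 carries the other exocyclic double bond, to C8, and C8 bears an amino group and a hydroxy group. C5 is a ring methylene carbon bonded to C2. The remaining ring methylene links C5 to C4.

The product is `C=[C:2]1[C@:8](N)(O)[C:4]12C[CH2:5]2`. To get there, C8-C2 forms and C5-C4 forms, C5-C2 breaks, and C8-C4 drops to a single bond. C5 therefore moves from one ring carbon to the neighbouring one, and C4 ends up as a spiro carbon shared by two small rings. At the transition state the reacting atoms form a ring of four atoms.

What would one make of this from the drawings alone? The forecaster mistakenly reasoned that the amino and hydroxy groups should make C8 the electron-rich end of its double bond, when in fact these donors make the far carbon, C4, the electron-rich end. It thought that C2 could pass electron density on into its terminal methylene group. The forecaster expected the closure of C8 onto C2 to open the sequence, so that C2 would let go of C5 only as the new bond tightened. It pictured the shift of C5 over to C4 as a second stage. The forecaster judged that the product would lie high in energy, so that the transition state should come late. It also argued that cutting a carbon-carbon single bond in a neutral molecule with no catalyst would be costly, and it guessed a barrier on that ground.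

Now to the computed path, followed from the reactant end. Two conventions are needed. On the energies, what follows is electronic energy at B3LYP-D3(BJ)/def2-SVP in the gas phase wherever nothing else is named, with each barrier counted from the minimum at the reactant end of the path. On the bonds, by bond order is meant the Wiberg bond order in the IAO basis.

The place to look at the outset is the gap between C8 and C2, with an eye on what C5 is attached to. In the calculation, at 25% of the stretch of the path in which the bonds change the electronic energy at B3LYP-D3(BJ)/def2-SVP in the gas phase is 66.9 kcal/mol above the minimum at the reactant end of the path, with C5-C4 at 2.14 Å (bond order 0.03), C8-C2 at 1.77 Å (0.50), C5-C2 at 1.52 Å (0.99).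

Next, watch C5 and its two partners, C2 and C4, at the top of the profile. There, at 63% of that stretch the energy is 90.3 kcal/mol, with C5-C4 at 1.80 Å (bond order 0.44), C8-C2 at 1.50 Å (0.89), C5-C2 at 1.85 Å (0.49).

Where on the path is the top? The transition state comes at 63% of the stretch of the path in which the bonds change. On that position, the blind forecast that the transition state would be late holds: judged by how far the bond changes have come, the transition state is late.

Do the bonds change one after the other? As for the sequence, the forecast that C8-C2 would change before C5-C2 along the path holds: along the path C5-C2 lags behind C8-C2. For the third bond, along the path C5-C4 lags behind C8-C2.

Is there a pause on the way that splits the path into parts? The blind forecast that the path would run in two stages does not hold: the path runs in one stage.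

How high is the climb? The path itself has a barrier of 90.3 kcal/mol in electronic energy above the minimum at the reactant end of the path at B3LYP-D3(BJ)/def2-SVP in the gas phase. A single-point energy on the same geometries yields a barrier of 85.5 kcal/mol in electronic energy above the minimum at the reactant end of the path at ωB97M-V/def2-TZVP//B3LYP-D3(BJ)/def2-SVP in the gas phase. Regarding the height, the blind forecast of 43.0 kcal/mol for the barrier in electronic energy above the minimum at the reactant end of the path at B3LYP-D3(BJ)/def2-SVP in the gas phase lies 47.3 kcal/mol under the calculated value.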